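The forecaster thought first of a ring closure in which the two ends of one molecule add across the carbon-carbon double bond of the other. The structures as drawn allow that much to be read directly: `C1CC1[N+:8](=[CH2:9])[O-:7].C/[CH:4]=[CH:6]/C=O>>C[C@H:4]1[CH2:9][N:8](C2CC2)[O:7][C@@H:6]1C=O`. C9-C4 forms and O7-C6 forms, and a five-membered ring of carbon, nitrogen and oxygen atoms stands in the product. To keep the names straight, partner A is `[CH2:9]=[N+:8]([O-:7])C1CC1`, which bears O7, N8 and C9, and partner B is `C/[CH:4]=[CH:6]/C=O`, which bears C4 and C6.

What did the forecaster make of the two ends? The forecaster mistook C9 for the nucleophilic end of its molecule, which in a nitrone such as this is the oxygen, and reasoned that C9 should be open to approach. The forecaster argued that the aldehyde group next to C6 would draw electron density away, so that C4 would be the electrophilic end of the alkene. From this it expected the carbon-carbon contact to be the stronger one, with a forming length somewhat below that of the oxygen-carbon contact. The forecaster thought that the methyl group on C4 would stretch the carbon-carbon distance slightly. On the barrier, the forecaster assumed that additions of this kind would cost little and that the methyl group would add something on top. The forecaster judged that both new bonds would still be long at the saddle point and the reacting carbons only slightly pyramidalized, so that the transition state should sit early.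

What has to be known before any of this can be weighed? To begin with, whether the stationary point is a proper saddle point: the optimised exo structure, with its ring of five reacting atoms and its aldehyde carbonyl group s-cis to the reacting carbon-carbon double bond, has a single imaginary frequency of 459i cm-1. Then comes the carbon-carbon distance. The geometry shows C9-C4 measuring 1.95 Å at the transition state, against C9-C4 measuring 1.54 Å at the product end of the path. On this distance, the blind forecast of 2.20 Å for C9-C4 at the transition state is 0.25 Å longer than the calculated value. And the other contact? Here the structure has O7-C6 measuring 2.42 Å, which ends as O7-C6 measuring 1.44 Å at the product end of the path. The blind forecast of 2.32 Å for O7-C6 at the transition state is 0.10 Å shorter than the calculated value and counts as a hit.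

Distances alone do not say how much bonding has been made, and a second yardstick is needed; the bond orders are of Wiberg's kind, in the IAO basis and the charges are IAO charges, at B3LYP-D3(BJ)/def2-SVP. By that yardstick the bond order of C9-C4 at the transition state, 0.51, is larger than that of O7-C6, 0.23. Set against the whole change, C9-C4 stands at 52% of its change in bond order at the transition state, while O7-C6 stands at 23% of its change in bond order. Over both, the two forming bonds have made 37% of their change in bond order on average. Where, then, does the saddle point lie on the path? The blind forecast that the transition state would be early holds: this is an early transition state.

What remains is the height of the climb, and that needs a convention: energies are given in electronic energy with zero-point energy at ωB97M-V/def2-TZVP//B3LYP-D3(BJ)/def2-SVP in the gas phase, unless something else is named, and a barrier is counted from the separated molecules. How is the climb put together? At the level of the geometry the calculation finds a barrier of 4.0 kcal/mol in electronic energy above the separated molecules at B3LYP-D3(BJ)/def2-SVP in the gas phase. Bending the molecules takes 11.4 kcal/mol of electronic energy to distort partner A into its transition-state shape at B3LYP-D3(BJ)/def2-SVP in the gas phase. The other side needs 12.9 kcal/mol of electronic energy to distort partner B into its transition-state shape at B3LYP-D3(BJ)/def2-SVP in the gas phase. Against these stands an electronic interaction energy of -20.4 kcal/mol between the two distorted partners at the transition state at B3LYP-D3(BJ)/def2-SVP in the gas phase. With the single-point energy and the zero-point term the result is a barrier of 12.9 kcal/mol in electronic energy with zero-point energy above the separated molecules at ωB97M-V/def2-TZVP//B3LYP-D3(BJ)/def2-SVP in the gas phase. As to that number, the blind forecast of 12.5 kcal/mol for the barrier in electronic energy with zero-point energy above the separated molecules at ωB97M-V/def2-TZVP//B3LYP-D3(BJ)/def2-SVP in the gas phase lies 0.4 kcal/mol under the calculated value and counts as a hit.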